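Which bonds change in the step `Fc1cc(F)c[n:4]c1.Clc1ccc([C:2](=[O:6])[O:3][OH:9])cc1>>Fc1cc(F)c[n+:4]([O-:9])c1.Clc1ccc([C:2]([OH:6])=[O:3])cc1`, and what barrier does the calculation give for it?

The step drawn here, read from left to right, is an oxidation of a pyridine at nitrogen to its N-oxide by a peracid.

Two bonds have to be made, N4-O9 and H9-O6, and two have to be broken, O9-H9 and O9-O3. Both reactants are drawn with no formal charge. The nitrogen N4 belongs to the six-membered ring of `Fc1c[n:4]cc(F)c1`, where it is bonded to two ring carbons and carries no substituent. Each of those two carbons bears a hydrogen, and the two carbons beyond them each bear a fluorine atom. The ring carbon opposite N4 lies between the two fluorine-bearing carbons and bears a hydrogen. N4 is the one labelled atom of this molecule.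

The peracid `[O:6]=[C:2]([O:3][OH:9])c1ccc(Cl)cc1` holds all the other named atoms in one chain: C2 carries a double bond to O6 and a single bond to O3, O3 is bonded to O9 through the peroxide link, and O9 bears H9. C2 is also attached to a benzene ring, and a chlorine atom stands on the ring carbon opposite that attachment.

In the product `[O-:9][n+:4]1cc(F)cc(F)c1`, N4 bears a formal positive charge and O9, now bonded to N4 alone, a formal negative charge. In the carboxylic acid `[O:3]=[C:2]([OH:6])c1ccc(Cl)cc1`, O6 bears the former H9, C2-O6 drops to a single bond and O3-C2 rises to a double bond.

Geometries from B3LYP-D3(BJ)/def2-SVP; on them electronic energies in the gas phase, barriers from the separated molecules.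

The barrier of this step: 14.0 kcal/mol at B3LYP-D3(BJ)/def2-SVP; 15.8 kcal/mol at B3LYP-D3(BJ)/def2-TZVP; the move, +1.8 kcal/mol.

Computed alike, 58 steps of its class show a median move of +1.5 kcal/mol; the middle eight tenths reach from +1.1 kcal/mol to +3.0 kcal/mol: this step lies inside that span.

The barrier at B3LYP-D3(BJ)/def2-TZVP of a next step computed alike is estimated by its barrier at B3LYP-D3(BJ)/def2-SVP with the class's median added, give or take 1.5 kcal/mol: for eight of ten or more of the counted steps the allowance was enough.

With no median added, this step's two barriers, 14.0 kcal/mol and 15.8 kcal/mol, are 1.8 kcal/mol apart; the class's median added gives a sum of 15.5 kcal/mol, 0.3 kcal/mol away: within the allowance.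

None of the 58 steps counted is this step.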